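Student: In `C[C:10]1=[CH:5][CH2:8][S:1](=O)(=O)[CH2:3][CH:2]=[C:9]1CC#N>>C/[C:10]([CH:5]=[CH2:8])=[C:9](\CC#N)[CH:2]=[CH2:3].O=[S:1]=O`, which bonds have to change, and what stands on each side of the arrow?

Tutor: Two bonds have to break, C8-S1 and C3-S1, and both belong to S1. As drawn, from left to right, this step is a cheletropic loss of sulfur dioxide from a 2,7-dihydrothiepine 1,1-dioxide to a hexa-1,3,5-triene whose middle double bond is cis along the chain. In the triene that forms, the chain runs cis through the middle double bond, so the two other groups on that bond, one of them a methyl group, stand cis to each other; whether the bond is labelled E or Z depends only on the priority ranks of its groups. On the left stands one molecule, a seven-membered ring made of S1, C3, C2, C9, C10, C5 and C8. S1 carries two oxygen atoms beside its two ring carbons. C3 and C8, the carbons bonded to S1, are methylene carbons. C10 bears a methyl group, and C9 bears a cyanomethyl group. The ring has its double bonds between C5 and C10 and between C2 and C9. On the right stand two molecules. One is the open-chain triene, with the methylene carbons C3 and C8 at its two ends. The other is sulfur dioxide, made of S1 and its two oxygen atoms. No pair of atoms that is apart on the left is bonded on the right. C8-C5 rises to a double bond, C2-C3 rises to a double bond, and C10-C9 rises to a double bond. C5-C10 drops to a single bond, and C9-C2 drops to a single bond.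

Each reaction energy is taken between the separate, relaxed molecules of the two sides; electronic energies in the gas phase are used throughout; the geometries come from B3LYP-D3(BJ)/def2-SVP and stay the same at both levels. At B3LYP-D3(BJ)/def2-SVP this step's reaction energy is 15.6 kcal/mol; at ωB97M-V/def2-TZVP it is 24.1 kcal/mol; that is a shift of +8.5 kcal/mol. Within the class, over 137 counted steps, the median shift is +7.2 kcal/mol and eight of ten fall between +5.3 kcal/mol and +8.6 kcal/mol; this step is among those counted and lies inside that span. Given a further step of the class, the reaction energy at ωB97M-V/def2-TZVP is estimated as the one at B3LYP-D3(BJ)/def2-SVP plus 7.2 kcal/mol, allowing 1.9 kcal/mol, that span's farthest reach from its median; the margin is on the shift between the two levels alone, not on how accurate either level is. This step by the rule: 15.6 kcal/mol plus 7.2 kcal/mol comes to 22.8 kcal/mol; the calculation at ωB97M-V/def2-TZVP has 24.1 kcal/mol; the two values lie 1.3 kcal/mol apart, inside the margin.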